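Notes to self on what "the barrier" means for this hetero-cycloaddition. Start from the drawings. The diene `[CH2:2]=[C:7]1CCCC[C:6]1=[CH2:1]` carries two exocyclic methylene ends, C1 and C2, on neighbouring ring carbons C6 and C7 of a six-membered carbocycle. The partner `C=C[CH:4]=[O:8]` has an aldehyde group, C4 and O8, with a vinyl group attached to C4. The vinyl group appears unchanged in the product `C=C[C@@H:4]1[CH2:2][C:7]2=[C:6](CCCC2)[CH2:1][O:8]1`, so the carbonyl is what reacts. C2-C4 forms and C1-O8 forms. C7-C6 rises to a double bond, while C2-C7, C6-C1 and C4-O8 each drops to a single bond. The reacting atoms form a ring of six atoms at the transition state, and the approach is endo.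

How high is the saddle point, and against what is it counted? Which kind of energy is meant? Convention before any number: unless something else is named, an energy here is an electronic energy at ωB97M-V/def2-TZVP on geometries from B3LYP-D3(BJ)/def2-SVP in the gas phase, and a barrier is counted from the separated molecules. In that convention the calculation finds a barrier of 25.5 kcal/mol in electronic energy above the separated molecules at ωB97M-V/def2-TZVP//B3LYP-D3(BJ)/def2-SVP in the gas phase.

Now through the kinds of energy, one at a time. With vibrations in their ground state included, I get a barrier of 27.1 kcal/mol in electronic energy with zero-point energy above the separated molecules at ωB97M-V/def2-TZVP//B3LYP-D3(BJ)/def2-SVP in the gas phase. The enthalpy of activation is the difference in heat content between the saddle point and the starting point, thermal terms included. Here it comes out as a barrier of 26.3 kcal/mol in enthalpy above the separated molecules at ωB97M-V/def2-TZVP//B3LYP-D3(BJ)/def2-SVP in the gas phase. Next in line is a barrier of 39.4 kcal/mol in free energy (harmonic, 1 atm) above the separated molecules at ωB97M-V/def2-TZVP//B3LYP-D3(BJ)/def2-SVP in the gas phase. Changing how the low modes are handled leaves a barrier of 40.0 kcal/mol in free energy (low modes after Grimme, 1 atm) above the separated molecules at ωB97M-V/def2-TZVP//B3LYP-D3(BJ)/def2-SVP in the gas phase. Changing the standard state as well leaves a barrier of 38.1 kcal/mol in free energy (low modes after Grimme, 1 M) above the separated molecules at ωB97M-V/def2-TZVP//B3LYP-D3(BJ)/def2-SVP in the gas phase.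

Then the starting point of the count. What does the barrier look like from the other zero? The computed climb is a barrier of 29.8 kcal/mol in electronic energy above the complex of the two partners at ωB97M-V/def2-TZVP//B3LYP-D3(BJ)/def2-SVP in the gas phase. In free energy the same zero has a barrier of 32.4 kcal/mol in free energy (low modes after Grimme, 1 atm) above the complex of the two partners at ωB97M-V/def2-TZVP//B3LYP-D3(BJ)/def2-SVP in the gas phase. How far apart do the two zeros lie at the level of the geometries? There, counted from the complex of the two partners the barrier in electronic energy at B3LYP-D3(BJ)/def2-SVP in the gas phase is 6.5 kcal/mol higher than counted from the separated molecules. The depth of the complex is no sharp number here: in a double-zeta basis close partners borrow each other's basis functions, and that lowers both the complex and the transition state by a few kcal/mol against the separated molecules.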